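Student: Which atoms of these two molecules join up in this step, and what sits on them?

Tutor: Start from the groups on the reacting atoms, which the drawing shows: `COC(=O)[N-:3][N+:1](C)=[CH2:6].CN(C)[CH:9]=[CH2:2]>>COC(=O)[N:3]1[N:1](C)[CH2:6][C@@H:9](N(C)C)[CH2:2]1`. The step drawn here, read from left to right, is a 1,3-dipolar cycloaddition of an azomethine imine to an alkene. In `[CH2:6]=[N+:1](C)[N-:3]C(=O)OC`, N3 carries the methoxycarbonyl group and a formal negative charge, and its neighbour N1 carries a methyl group and a formal positive charge. N1 is double-bonded to C6, a methylene end. In `[CH2:2]=[CH:9]N(C)C`, C9 carries a dimethylamino group and one hydrogen, and it is double-bonded to C2, the methylene end of that molecule. Two bonds form. C6-C9 forms, joining the methylene end of the first molecule to the carbon that bears the dimethylamino group. N3-C2 forms, joining the nitrogen that bears the methoxycarbonyl group to the methylene end of the second molecule. C6-N1 drops to a single bond, and C9-C2 drops to a single bond. The product `COC(=O)N1C[C@H](N(C)C)CN1C` is a neutral saturated ring of five atoms, drawn with one configuration at its single stereocentre. A solvent model enters by single points alone, on the geometries optimised in the gas phase; as its zero a barrier has the separated molecules; the barriers told here are electronic energies, all at B3LYP-D3(BJ)/def2-SVP. For this step the calculation gives a barrier of 13.0 kcal/mol in a conductor-like polarizable continuum model of acetonitrile and of 12.5 kcal/mol in the SMD (solvation model based on density) continuum model of acetonitrile: the change of model shifts the barrier by -0.5 kcal/mol. Among the steps counted for the class, 247 in all, the median of the shifts is -0.7 kcal/mol, and -1.2 kcal/mol to -0.4 kcal/mol is the span of eight in ten; this step is one of the counted; it lies within that span. If a further step of this class is in question, the class's rule gives that step's barrier in the SMD model of acetonitrile as the one in the conductor-like model of acetonitrile less 0.7 kcal/mol, the margin being 0.5 kcal/mol, the span's greatest distance from the median; such a margin leaves each model's own error aside; more than half of the median shift is margin here (0.5 kcal/mol of 0.7 kcal/mol): the direction carries to a further step, the size much less so. With this step's own numbers the rule reads 13.0 kcal/mol less 0.7 kcal/mol, or 12.3 kcal/mol; computed in the SMD model of acetonitrile, the barrier is 12.5 kcal/mol, a distance of 0.2 kcal/mol, inside the margin; without the 0.7 kcal/mol of the rule the gap is 0.5 kcal/mol. The transition state computed for this step is the endo one.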